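Start with what you can read off the drawings, `[H]/N=[C:4](/[N:2]=[CH:8]\C)[N:3](N)N` and `[H]/N=[C:4](/[N:2]=[CH:8]\C)[N:3](C)N`. In both, N3 sits on C4, and C4 also carries N2 and a nitrogen bearing hydrogen. N2 links C4 to C8, and C8 bears a methyl group. N3 carries one amino group in both molecules. Its second group is the one change: a second amino group in the amino member, a methyl group in the methyl member.

Which bonds must change? N3-C8 forms, N3-C4 breaks, C8-N2 drops to a single bond and C4-N2 rises to a double bond. At the transition state the reacting atoms form a ring of four atoms. Where does the swapped group sit? Directly on N3, an atom that loses one bond and gains another.

What should the swap do? The forecaster reasoned that an N3 flanked by two other nitrogens would donate poorly into C4 and would have a weaker bond to it. The forecaster expected a methyl group to let N3 conjugate better with C4 and to hold the reactant lower. It reasoned that lone pairs on adjacent nitrogens would make the N3 lone pair more available for attack on C8. The forecaster concluded that the amino member would have the lower barrier and would lie below the methyl member by a definite gap.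

The level is ωB97M-V/def2-TZVP//B3LYP-D3(BJ)/def2-SVP in the gas phase and the energies are given in electronic energy, unless something else is named; a barrier is counted from the minimum at the reactant end of the path. The blind forecast that the amino member would have the lower barrier does not hold: the barrier in electronic energy above the minimum at the reactant end of the path at ωB97M-V/def2-TZVP//B3LYP-D3(BJ)/def2-SVP in the gas phase for the methyl member, 47.1 kcal/mol, is lower than that for the amino member, 49.2 kcal/mol. On the size of the gap, the blind forecast of 2.0 kcal/mol for the gap by which the amino member would lie below the other, both barriers taken in electronic energy above the minimum at the reactant end of the path at ωB97M-V/def2-TZVP//B3LYP-D3(BJ)/def2-SVP in the gas phase, came out 4.1 kcal/mol too large. Read from one member to the other, the barrier in electronic energy above the minimum at the reactant end of the path at ωB97M-V/def2-TZVP//B3LYP-D3(BJ)/def2-SVP in the gas phase of the amino member lies 2.1 kcal/mol above that of the methyl member.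

Now look inside the two transition states. Bond orders are Wiberg bond orders in the IAO basis, at B3LYP-D3(BJ)/def2-SVP. The swap sits on N3. Ask next about the two bonds on that atom, N3-C8 and N3-C4. N3-C8 at the transition state of the amino member, 1.99 Å, is longer than N3-C4, 1.57 Å. Beside it, N3-C4 at the transition state of the methyl member, 1.56 Å, is shorter than N3-C8, 1.97 Å. Set side by side, the two members are about the same in the N3-C8 distance, the N3-C4 distance, the mean share of their change in bond order that the two forming and breaking bonds have made and the synchronicity, all at the transition state. Where on the path do these saddle points stand? The transition state is early in both members.

Where does each step end? The amino member comes to a reaction energy for the amino member of 3.0 kcal/mol in electronic energy between the minima at the two ends of the path at ωB97M-V/def2-TZVP//B3LYP-D3(BJ)/def2-SVP in the gas phase. The methyl member shows a reaction energy for the methyl member of 4.0 kcal/mol in electronic energy between the minima at the two ends of the path at ωB97M-V/def2-TZVP//B3LYP-D3(BJ)/def2-SVP in the gas phase.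

For comparison, go back to the method that produced the geometries. There the amino member has a 50.2 kcal/mol barrier in electronic energy above the minimum at the reactant end of the path at B3LYP-D3(BJ)/def2-SVP in the gas phase for the amino member. The methyl member has a 48.4 kcal/mol barrier in electronic energy above the minimum at the reactant end of the path at B3LYP-D3(BJ)/def2-SVP in the gas phase for the methyl member.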